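`CC(=O)[C:5]#[N+:6][O-:7].C[C:1]#[C:9]Br`

Let us start with the bonds. C5-C1 forms and O7-C9 forms, and these are the only two new bonds of the step. The partners are `CC(=O)[C:5]#[N+:6][O-:7]`, which carries an acetyl group on C5 and the formal charges on N6 and O7, and `C[C:1]#[C:9]Br`, an alkyne with a methyl group on C1 and a bromine on C9. We write the whole step as `CC(=O)[C:5]#[N+:6][O-:7].C[C:1]#[C:9]Br>>CC(=O)[c:5]1[n:6][o:7][c:9](Br)[c:1]1C`. In the drawing, C5-N6 drops to a double bond, and C1-C9 drops to a double bond as well. The product `CC(=O)c1noc(Br)c1C` is a five-membered heterocycle in which the bromine sits on the carbon next to the ring oxygen and the methyl group on the carbon next to the acetyl-bearing one.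

At the saddle point the reacting atoms C5, N6, O7, C9 and C1 form a ring of five atoms. We have one set of optimised structures: the saddle point and the minima on both sides. Every other level is a single point on these structures. Before any energy goes on the board we fix the convention: the level is B3LYP-D3(BJ)/def2-SVP in the gas phase and the energies are given in electronic energy, unless something else is named; a barrier is counted from the separated molecules.

Now what do we want to know? How high is the barrier, and how much does the answer depend on the level that we name with it? What does each of the four other levels do to the number?

We take the shifts before the barriers, one level after another. Beginning with the two levels that share a functional name, set against B3LYP-D3(BJ)/def2-SVP, M06-2X/6-31G(d)//B3LYP-D3(BJ)/def2-SVP raises the barrier, counted from the separated molecules, by 3.5 kcal/mol, both in electronic energy in the gas phase. With the other basis set, set against B3LYP-D3(BJ)/def2-SVP, M06-2X/def2-TZVP//B3LYP-D3(BJ)/def2-SVP raises the barrier, counted from the separated molecules, by 7.3 kcal/mol, both in electronic energy in the gas phase. Then we turn to the remaining pair, where set against B3LYP-D3(BJ)/def2-SVP, ωB97M-V/def2-TZVP//B3LYP-D3(BJ)/def2-SVP raises the barrier, counted from the separated molecules, by 4.5 kcal/mol, both in electronic energy in the gas phase. For the fourth, set against B3LYP-D3(BJ)/def2-SVP, ωB97X-D/def2-SVP//B3LYP-D3(BJ)/def2-SVP raises the barrier, counted from the separated molecules, by 4.7 kcal/mol, both in electronic energy in the gas phase.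

With the shifts on the board we can write the barriers themselves, in the same order of levels: with the saddle point and the minima on both sides kept as optimised at B3LYP-D3(BJ)/def2-SVP, the barrier in electronic energy above the separated molecules in the gas phase comes to 11.3 kcal/mol at B3LYP-D3(BJ)/def2-SVP, 14.8 kcal/mol at M06-2X/6-31G(d), 18.6 kcal/mol at M06-2X/def2-TZVP, 15.8 kcal/mol at ωB97M-V/def2-TZVP and 16.0 kcal/mol at ωB97X-D/def2-SVP.

The other open question is what the step gives back once the ring is closed. The optimised structures themselves yield a reaction energy in electronic energy between the separate, relaxed molecules of the two sides at B3LYP-D3(BJ)/def2-SVP in the gas phase that comes to -84.6 kcal/mol. The single points follow in the order used above, opening with a reaction energy in electronic energy between the separate, relaxed molecules of the two sides at M06-2X/6-31G(d)//B3LYP-D3(BJ)/def2-SVP in the gas phase that comes to -93.0 kcal/mol. Next on the board stands a reaction energy in electronic energy between the separate, relaxed molecules of the two sides at M06-2X/def2-TZVP//B3LYP-D3(BJ)/def2-SVP in the gas phase that comes to -84.3 kcal/mol. Beside it we write a reaction energy in electronic energy between the separate, relaxed molecules of the two sides at ωB97M-V/def2-TZVP//B3LYP-D3(BJ)/def2-SVP in the gas phase that comes to -89.3 kcal/mol. The row closes with a reaction energy in electronic energy between the separate, relaxed molecules of the two sides at ωB97X-D/def2-SVP//B3LYP-D3(BJ)/def2-SVP in the gas phase that comes to -90.0 kcal/mol.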